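On the sulfine `[O-:6]/[S+:5]=[CH:4]/C1CC1`, the carbon C4 carries a cyclopropyl group and one hydrogen, and it is double-bonded to S5. S5 bears a formal positive charge and holds O6, which bears a formal negative charge. On the alkyne `COC(=O)[C:2]#[C:3]C(F)(F)F`, the triple bond runs between C2 and C3. C2 bears a methyl ester group, C3 bears a trifluoromethyl group, and neither alkyne carbon carries a hydrogen. The whole reaction, with its labels, is drawn as `C1CC1/[CH:4]=[S+:5]/[O-:6].COC(=O)[C:2]#[C:3]C(F)(F)F>>COC(=O)[C:2]1=[C:3](C(F)(F)F)[C@@H:4](C2CC2)[S:5][O:6]1`. The step drawn here, read from left to right, is a 1,3-dipolar cycloaddition of a sulfine (a thiocarbonyl oxide) to an alkyne. This sulfine has two forms, and this step starts from the one with the larger group on carbon across from the oxygen; its barrier and reaction energy count from that form alone.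

Two new bonds are drawn, and each joins an end of the sulfine to a carbon of the alkyne. C4-C3 forms at the carbon end and links the cyclopropyl-bearing carbon to the carbon with the trifluoromethyl group. O6-C2 forms at the oxygen end and ties the oxygen to the carbon with the ester. C4-S5 drops to a single bond. C3-C2 goes from a triple bond to a double bond. The product `COC(=O)[C:2]1=[C:3](C(F)(F)F)[C@@H:4](C2CC2)[S:5][O:6]1` has a five-membered ring made up of C2, C3, C4, S5 and O6, and its drawing carries neither formal charge. In that product, C4 has four different neighbours, namely hydrogen, the cyclopropyl group, C3 and S5, and the drawing gives this centre one defined configuration. S5 has two neighbours there, C4 and O6.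

No structure was relaxed in a solvent model: each such model acts on the gas-phase geometries as they are; barriers are heights above the separated molecules; all barriers rest on electronic energies from B3LYP-D3(BJ)/def2-SVP. The barrier of this step is 3.7 kcal/mol in the gas phase, 5.0 kcal/mol in a conductor-like polarizable continuum model of toluene, a shift of +1.3 kcal/mol with the change of medium. In the class as counted, 695 steps, the barrier shifts by a median of +1.7 kcal/mol, in eight of ten steps by +0.9 kcal/mol to +2.3 kcal/mol; this step, itself counted, lies within that span. As for a further step of this class, the barrier in the gas phase plus 1.7 kcal/mol serves as the estimate of the one in the conductor-like model of toluene; the margin on that is 0.8 kcal/mol, the farthest that the span runs from its median; such a margin leaves the continuum model's own error aside. Carried out on this step, the rule gives 3.7 kcal/mol plus 1.7 kcal/mol, that is 5.4 kcal/mol, while the conductor-like model of toluene gives 5.0 kcal/mol; the two lie 0.4 kcal/mol apart, inside the margin; had nothing been added, 1.3 kcal/mol would lie between the two. Oxidised sulfur needs a larger basis than def2-SVP. This step's gas-phase barrier is better taken from ωB97M-V/def2-TZVP, which on the same geometries gives 14.6 kcal/mol.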